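Start with the drawn structures. The diene `[CH2:4]=[CH:9][C:6](=[CH2:8])Cl` carries its chlorine on C6, one of its two inner carbons. C8 is the methylene end right beside that carbon, and C4 is the methylene end on the other side, joined to C6 through C9. The partner `[CH2:7]=[C:2]1CCOC1=O` is a five-membered ring ester. Its ring carbon C2 stands next to the carbonyl carbon and bears no hydrogen, and the exocyclic methylene C7 is double-bonded to C2. A new ring must close through the two diene ends and these two carbons, and the partners can line up in two ways.

In the meta paths, C4-C7 and C8-C2 form, as in `Cl[C:6]([CH:9]=[CH2:4])=[CH2:8].O=C1OCC[C:2]1=[CH2:7]>>O=C1OCC[C@@:2]12[CH2:8][C:6](Cl)=[CH:9][CH2:4][CH2:7]2`, and the exo meta path ends at `O=C1OCC[C@:2]12[CH2:7][CH2:4][CH:9]=[C:6](Cl)[CH2:8]2`. In the para paths, C4-C2 and C8-C7 form, as in `Cl[C:6]([CH:9]=[CH2:4])=[CH2:8].O=C1OCC[C:2]1=[CH2:7]>>O=C1OCC[C@@:2]12[CH2:4][CH:9]=[C:6](Cl)[CH2:8][CH2:7]2`, and the exo para path ends at `O=C1OCC[C@@:2]12[CH2:4][CH:9]=[C:6](Cl)[CH2:8][CH2:7]2`. C9-C6 rises to a double bond in every case, and C4-C9, C6-C8 and C2-C7 drop to single bonds. Each way of joining comes in an exo and an endo form, which makes four paths: exo meta, exo para, endo meta and endo para. In all of them the reacting atoms form a ring of six atoms at the transition state.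

From the structures the forecaster reasoned that chlorine would make C4 the most nucleophilic end of the diene, which is probably a mistake, as a lone-pair donor on C6 usually makes C8 that end. It thought that the ester group would make C7 the electrophilic end of the partner. The forecaster judged that the para paths would pair the two partners better. It reasoned that in the meta paths C2 would have to approach C8 next to the chlorine-bearing carbon. The forecaster expected that both meta paths would lie clearly above both para paths. The forecaster reasoned that the endo paths would gain an attraction between the carbonyl and the diene. The forecaster thought that endo would beat exo in both pairs.

The level is ωB97M-V/def2-TZVP//B3LYP-D3(BJ)/def2-SVP in the gas phase and the energies are given in electronic energy, unless something else is named; a barrier is counted from the separated molecules. For the four barriers, the blind forecast that the barriers would rise in the order the endo para path, the exo para path, the endo meta path and the exo meta path does not hold: in rising order of the barrier in electronic energy above the separated molecules at ωB97M-V/def2-TZVP//B3LYP-D3(BJ)/def2-SVP in the gas phase: the exo meta path, 16.6 kcal/mol, and the exo para path, 17.0 kcal/mol, about the same; the endo para path, 18.1 kcal/mol; the endo meta path, 19.3 kcal/mol.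

For the two exo paths, the barrier in electronic energy above the separated molecules at ωB97M-V/def2-TZVP//B3LYP-D3(BJ)/def2-SVP in the gas phase of the exo para path and that of the exo meta path lie 0.4 kcal/mol apart, which counts as about the same. The exo meta path and the exo para path lie too close to name a winner. Against the endo para path, the barrier in electronic energy above the separated molecules at ωB97M-V/def2-TZVP//B3LYP-D3(BJ)/def2-SVP in the gas phase of the exo meta path lies 1.5 kcal/mol below that of the endo para path. Against the endo meta path, the barrier in electronic energy above the separated molecules at ωB97M-V/def2-TZVP//B3LYP-D3(BJ)/def2-SVP in the gas phase of the exo meta path lies 2.7 kcal/mol below that of the endo meta path. The series as a whole has a range of 2.7 kcal/mol between the lowest and the highest value of the barrier in electronic energy above the separated molecules at ωB97M-V/def2-TZVP//B3LYP-D3(BJ)/def2-SVP in the gas phase in the series.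

Now the transition states themselves. The bond orders are of Wiberg's kind, in the IAO basis, at B3LYP-D3(BJ)/def2-SVP. The transition state is early in all four paths. For the exo paths, on average the two forming bonds stand at 36% of their change in bond order at the transition state of the exo meta path, and on average the two forming bonds stand at 35% of their change in bond order at the transition state of the exo para path. For the endo paths, on average the two forming bonds stand at 34% of their change in bond order at the transition state of the endo meta path, and on average the two forming bonds stand at 34% of their change in bond order at the transition state of the endo para path.

In the meta pair, C4-C7 at the transition state of the exo meta path, 2.11 Å, is shorter than C8-C2, 2.46 Å, and C4-C7 at the transition state of the endo meta path, 2.11 Å, is shorter than C8-C2, 2.48 Å. In the para pair, C8-C7 at the transition state of the exo para path, 2.07 Å, is shorter than C4-C2, 2.52 Å, and C8-C7 at the transition state of the endo para path, 2.08 Å, is shorter than C4-C2, 2.55 Å. At the transition state of the exo para path, C4-C2 is less advanced than C8-C7, and C8-C7 is further along than C4-C2 at the transition state of the endo para path. As for the balance between the two new bonds, in rising order of the synchronicity at the transition state: the endo para path, 0.68, and the exo para path, 0.70, about the same; the endo meta path, 0.76, and the exo meta path, 0.77, about the same.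

Now the products. In rising order of the reaction energy in electronic energy between the separate, relaxed molecules of the two sides at ωB97M-V/def2-TZVP//B3LYP-D3(BJ)/def2-SVP in the gas phase: the endo para path, -49.4 kcal/mol, and the exo para path, -49.4 kcal/mol, about the same; the endo meta path, -48.0 kcal/mol, and the exo meta path, -48.0 kcal/mol, about the same. Does the reaction energy go along with the barrier here?

Among the four paths, in two of the three pairs that differ in both, the lower barrier in electronic energy above the separated molecules at ωB97M-V/def2-TZVP//B3LYP-D3(BJ)/def2-SVP in the gas phase goes with the lower reaction energy between the separate, relaxed molecules of the two sides, in the other one with the higher: the two do not go one way together; in two further pairs the barrier differs though the reaction energy does not.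

One more set of barriers comes from the method used for the geometries. For comparison, the calculation gives a 9.6 kcal/mol barrier in electronic energy above the separated molecules at B3LYP-D3(BJ)/def2-SVP in the gas phase on the exo meta path. Beside it comes a 10.0 kcal/mol barrier in electronic energy above the separated molecules at B3LYP-D3(BJ)/def2-SVP in the gas phase on the exo para path. Next comes an 11.0 kcal/mol barrier in electronic energy above the separated molecules at B3LYP-D3(BJ)/def2-SVP in the gas phase on the endo para path. Then comes a 12.4 kcal/mol barrier in electronic energy above the separated molecules at B3LYP-D3(BJ)/def2-SVP in the gas phase on the endo meta path.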